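`CC(C)(C)/[CH:5]=[CH:9]/[CH:4]=[CH2:8].N#C[C:6]#[CH:7]>>CC(C)(C)[C@@H:5]1[CH:9]=[CH:4][CH2:8][C:6](C#N)=[CH:7]1`

`CC/[CH:5]=[CH:9]/[CH:4]=[CH2:8].N#C[C:6]#[CH:7]>>CC[C@H:5]1[CH:9]=[CH:4][CH2:8][C:6](C#N)=[CH:7]1`

As drawn, from left to right, either reaction is a Diels-Alder reaction with an alkyne as the dienophile.

The two drawings differ at one place: the tert-butyl member carries a tert-butyl group on C5, and the ethyl member carries an ethyl group there. That group sits directly on C5, one of the reacting atoms. Everything else is shared. Each diene is an open chain of four carbons, with double bonds C9-C5 and C8-C4 joined through the single bond C4-C9, and C8 is a methylene end. The partner in both reactions is the same small alkyne: C6 bears a cyano group, C7 bears a hydrogen, and C6-C7 is the triple bond. Two new bonds form, C8-C6 and C5-C7, and no bond breaks. C9-C5 and C8-C4 each drop to a single bond, C4-C9 rises to a double bond, and C6-C7 becomes a double bond. Each product is a six-membered carbon ring with C5 and C8 as its two saturated ring carbons. C5 holds the tert-butyl or ethyl group and one hydrogen, C8 is a ring methylene, and the cyano group stays on C6, the ring neighbour of C8.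

No lower barrier is named where the two lie within 1.0 kcal/mol; the geometries come from B3LYP-D3(BJ)/def2-SVP for both levels; the kind of energy and the medium stay the same throughout: electronic energy, in the gas phase; the two barriers have the same kind of zero: the separated molecules.

At B3LYP-D3(BJ)/def2-SVP, the tert-butyl member has a barrier of 14.5 kcal/mol and the ethyl member one of 13.4 kcal/mol; the gap is 1.1 kcal/mol, and the lower barrier is the ethyl member's.

The tert-butyl member's barrier stands at 20.3 kcal/mol and the ethyl member's at 19.0 kcal/mol at ωB97M-V/def2-TZVP; the gap is 1.3 kcal/mol, and the lower barrier is the ethyl member's.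

From B3LYP-D3(BJ)/def2-SVP to ωB97M-V/def2-TZVP the tert-butyl member's barrier moves by +5.8 kcal/mol and the ethyl member's by +5.6 kcal/mol; taken as the ethyl member's barrier less the tert-butyl member's, the gap is -1.1 kcal/mol at B3LYP-D3(BJ)/def2-SVP and -1.3 kcal/mol at ωB97M-V/def2-TZVP, a move of 0.2 kcal/mol.

Taking the counted pairs of the class together, 215 pairs of 239 reactions, a barrier's move has a median size of 5.9 kcal/mol, a gap's move one of 0.5 kcal/mol, and eight of ten gaps move by no more than 1.0 kcal/mol; the order that is called at B3LYP-D3(BJ)/def2-SVP, in 138 pairs, stands at ωB97M-V/def2-TZVP in 113, is turned round in 1 and is too close to call in 24; this pair is one of those counted.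

If a further pair of this class is in question, the gap at ωB97M-V/def2-TZVP is usually found within 1.0 kcal/mol of the gap at B3LYP-D3(BJ)/def2-SVP; against a gap's 0.5 kcal/mol, a barrier's own median move is 5.9 kcal/mol: twice as much or more; the 1.0 kcal/mol comes from the spread of the gaps' moves and says nothing of the error of either level.

With 0.2 kcal/mol, the move of this pair's gap lies within the allowance of 1.0 kcal/mol; the ethyl member has the lower barrier at B3LYP-D3(BJ)/def2-SVP and at ωB97M-V/def2-TZVP alike: the order holds.

How often such an estimate holds was counted on some computed cases of the class; for further cases it may hold less often.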